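Both reacting carbon atoms that carry substituents carry the same ones. In the diazo compound `C[C:9](C)=[N+:3]=[N-:6]`, C9 bears two methyl groups and is joined by a double bond to N3, which is drawn with a positive formal charge; the terminal N6 is drawn with a negative one. In the alkene `C[C:2](C)=[CH2:5]`, C2 likewise bears two methyl groups, while its partner C5 is a plain methylene end. The product `C[C:9]1(C)[N:3]=[N:6][CH2:5][C:2]1(C)C` is a ring of five atoms in which the two dimethyl-bearing carbons are neighbours and the methylene carbon is attached to nitrogen.

Reading reactants against product gives the bonds that must change. C9-C2 forms, and N6-C5 forms. C9-N3 drops to a single bond, and C2-C5 drops to a single bond. The formal charges on N3 and N6 are gone in the product, where the two nitrogen atoms are drawn joined by a double bond. At the saddle point the reacting atoms C9, N3, N6, C5 and C2 form a ring of five atoms.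

The geometries of the saddle point and of the minima on both sides were optimised at B3LYP-D3(BJ)/def2-SVP in the gas phase; every other level named below is a single point on those geometries. Two questions are open. How high is the barrier to joining two carbon atoms that each hold two methyl groups? And by how much does that number differ when the energy is evaluated anew at another level?

A convention is needed here: unless something else is named, an energy here is an electronic energy at B3LYP-D3(BJ)/def2-SVP in the gas phase, and a barrier is counted from the separated molecules. At the geometry's own level the calculation finds a barrier of 14.4 kcal/mol in electronic energy above the separated molecules at B3LYP-D3(BJ)/def2-SVP in the gas phase. A change of the functional with the basis set kept yields a barrier of 14.3 kcal/mol in electronic energy above the separated molecules at PBE0-D3(BJ)/def2-SVP//B3LYP-D3(BJ)/def2-SVP in the gas phase. With a third functional and the same basis set, the result is a barrier of 17.4 kcal/mol in electronic energy above the separated molecules at ωB97X-D/def2-SVP//B3LYP-D3(BJ)/def2-SVP in the gas phase. With that functional and a second basis set, the step has a barrier of 17.5 kcal/mol in electronic energy above the separated molecules at ωB97X-D/6-311+G(d,p)//B3LYP-D3(BJ)/def2-SVP in the gas phase.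

The reaction energies are taken in the same order of levels. The geometry's own level gives a reaction energy of -31.2 kcal/mol in electronic energy between the separate, relaxed molecules of the two sides at B3LYP-D3(BJ)/def2-SVP in the gas phase. Next comes a reaction energy of -39.2 kcal/mol in electronic energy between the separate, relaxed molecules of the two sides at PBE0-D3(BJ)/def2-SVP//B3LYP-D3(BJ)/def2-SVP in the gas phase. The third entry is a reaction energy of -39.3 kcal/mol in electronic energy between the separate, relaxed molecules of the two sides at ωB97X-D/def2-SVP//B3LYP-D3(BJ)/def2-SVP in the gas phase. The fourth is a reaction energy of -39.1 kcal/mol in electronic energy between the separate, relaxed molecules of the two sides at ωB97X-D/6-311+G(d,p)//B3LYP-D3(BJ)/def2-SVP in the gas phase.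

What remains is the shift of each barrier against the level of the geometry. Set against B3LYP-D3(BJ)/def2-SVP, PBE0-D3(BJ)/def2-SVP//B3LYP-D3(BJ)/def2-SVP moves the barrier, counted from the separated molecules, by 0.1 kcal/mol, which counts as about the same, both in electronic energy in the gas phase. Set against B3LYP-D3(BJ)/def2-SVP, ωB97X-D/def2-SVP//B3LYP-D3(BJ)/def2-SVP raises the barrier, counted from the separated molecules, by 3.0 kcal/mol, both in electronic energy in the gas phase. Set against B3LYP-D3(BJ)/def2-SVP, ωB97X-D/6-311+G(d,p)//B3LYP-D3(BJ)/def2-SVP raises the barrier, counted from the separated molecules, by 3.0 kcal/mol, both in electronic energy in the gas phase.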